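Which bonds change in `CC(=O)O/[C:1](=[CH:5]/[C:2](C)=[O:3])[CH3:6]>>CC(=O)O[C:1](/[CH:5]=[C:2](/C)[OH:3])=[CH2:6]`, and what does each reacting atom carry on either side of the arrow?

The bond to make is H6-O3, and the bond to break is H6-C6. The step drawn here, read from left to right, is a [1,5] sigmatropic shift of hydrogen from a methyl group, cis to the carbonyl group, to the oxygen of an enone or enal, giving a dienol.

Start with the molecule on the left, an enone whose reacting atoms run C6, C1, C5, C2, O3 along a chain. C6 is the methyl carbon that holds H6, and it is bonded to C1. C1 bears an acetoxy group through the ester oxygen and is double-bonded to C5. C5 bears one hydrogen and is singly bonded to C2. C2 bears another methyl group and is double-bonded to O3, the carbonyl oxygen. H6 leaves C6 and passes to O3. The double bonds of the drawing change places along the same chain. C6-C1 rises to a double bond, and C6 becomes a methylene end. C1-C5 drops to a single bond. C5-C2 rises to a double bond. C2-O3 drops to a single bond. The molecule on the right is the dienol, with O3 and H6 forming a hydroxyl group on C2.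

Every barrier is taken from the reactant at its lowest located minimum; the geometries are those optimised in the gas phase, and a solvent model enters by single-point energies on them; one level serves throughout, B3LYP-D3(BJ)/def2-SVP, and the energies are electronic. The barrier of this step is 27.4 kcal/mol in the gas phase, 28.4 kcal/mol in a conductor-like polarizable continuum model of acetonitrile, and the shift is +1.0 kcal/mol. Among the steps counted for the class, 169 in all, the median shift of the barrier is +1.1 kcal/mol; eight of ten lie between +0.7 kcal/mol and +1.5 kcal/mol; this step belongs to those counted and lies within that span. If a further step of this class is in question, the barrier in the conductor-like model of acetonitrile is estimated as the one in the gas phase plus 1.1 kcal/mol, plus or minus 0.4 kcal/mol (so far does the span reach from its median); what the margin covers is the shift's spread among the counted steps, not a model's error. With this step's own numbers the rule reads 27.4 kcal/mol plus 1.1 kcal/mol, or 28.5 kcal/mol; the barrier computed in the conductor-like model of acetonitrile is 28.4 kcal/mol; the gap, 0.1 kcal/mol, lies inside the margin; the barrier in the gas phase, left as it is, lies 1.0 kcal/mol from the value computed in the conductor-like model of acetonitrile.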